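`C[C@H]1C[N:9]([Si:8](C)(C)C)[C:5]1=[O:3]`

Si8-O3 has to be made and Si8-N9 has to be broken in `C[C@H]1C[N:9]([Si:8](C)(C)C)[C:5]1=[O:3]>>C[C@H]1C[N:9]=[C:5]1[O:3][Si:8](C)(C)C`. As drawn, from left to right, this step is a 1,3-shift of a silyl group from nitrogen to oxygen. On the left stands a four-membered lactam whose ring is made up of N9, C5, a methylene carbon and a methine carbon bearing a methyl group. C5 is the carbonyl carbon of the amide, bonded to N9, to the methine carbon and, by a double bond, to O3. N9 is the amide nitrogen, with three partners: C5, the methylene carbon and Si8. Si8 is the silicon of a trimethylsilyl group. C5 stands between N9 and O3, so these two atoms are the ends of the shift. On the right stands a four-membered ring with a carbon-nitrogen double bond, and C5 bears a silyloxy group. N9 has two partners there, C5 and the methylene carbon, and carries no silicon. O3 has two single bonds, one to C5 and one to Si8, and the trimethylsilyl group sits on O3. N9-C5 rises to a double bond, and C5-O3 drops to a single bond. Neither molecule carries a formal charge. All energies are electronic energies in the gas phase; the two levels differ in how the energy is computed, not in the structures: the geometries are those of B3LYP-D3(BJ)/def2-SVP; by reaction energy is meant the difference between the reactant and the product, each at its lowest located minimum. This step's reaction energy is 7.1 kcal/mol at M06-2X/def2-TZVP and 8.3 kcal/mol at ωB97M-V/def2-TZVP: the reaction energy shifts by +1.2 kcal/mol. For this class (201 counted steps), the median shift is +1.0 kcal/mol, with eight of ten between +0.6 kcal/mol and +1.4 kcal/mol; among those counted, this step lies inside that span. For a further step in this class, the estimate of the reaction energy at ωB97M-V/def2-TZVP is the value at M06-2X/def2-TZVP plus 1.0 kcal/mol, with a margin of 0.4 kcal/mol, as far as that span reaches from the median; the margin tells how well the one level can stand in for the other in this class, not how accurate either is. Worked on this step, 7.1 kcal/mol plus 1.0 kcal/mol makes 8.1 kcal/mol; the calculation at ωB97M-V/def2-TZVP has 8.3 kcal/mol, 0.2 kcal/mol away, inside the margin; taken over unchanged, the value at M06-2X/def2-TZVP would lie 1.2 kcal/mol from the one at ωB97M-V/def2-TZVP.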